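What bonds change in the step `Clc1ccc([C:4]#[N+:8][S-:6])cc1.C[C:1]#[C:7]Br>>C[c:1]1[c:4](-c2ccc(Cl)cc2)[n:8][s:6][c:7]1Br`, and what barrier does the calculation give for it?

In `Clc1ccc([C:4]#[N+:8][S-:6])cc1` the carbon C4 carries a para-chlorophenyl group and is joined by a triple bond to N8, which carries the formal positive charge. N8 is bonded in turn to the terminal sulfur S6, which carries the formal negative charge and has no other neighbour. In `C[C:1]#[C:7]Br` each carbon of the triple bond carries one substituent: C1 a methyl group and C7 a bromine atom.

The step drawn here, read from left to right, is a 1,3-dipolar cycloaddition of a nitrile sulfide to an alkyne.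

The three atoms C4, N8 and S6 meet the two alkyne carbons C1 and C7. Two bonds form. C4-C1 joins the carbon bearing the aryl group to the carbon bearing the methyl group, and S6-C7 joins the terminal sulfur to the carbon bearing the bromine atom. Two further bonds change their order as drawn: C4-N8 is a triple bond in the reactant and a double bond in the ring of the product, and C1-C7 is likewise a triple bond in the reactant and a double bond in the ring. The formal charges on N8 and S6 are gone from the neutral product.

New in `C[c:1]1[c:4](-c2ccc(Cl)cc2)[n:8][s:6][c:7]1Br` is a five-membered isothiazole ring made up of C1, C4, N8, S6 and C7. In this ring C4 bears the para-chlorophenyl group, C1 the methyl group and C7 the bromine atom, while N8 and S6 stand next to each other.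

Barriers from the separated molecules, in electronic energy, in the gas phase, on geometries optimised at B3LYP-D3(BJ)/def2-SVP. At B3LYP-D3(BJ)/def2-SVP this step's barrier is 11.0 kcal/mol, at B3LYP-D3(BJ)/def2-TZVP 13.0 kcal/mol: a move by +2.0 kcal/mol. The 298 steps of its class computed alike show +2.4 kcal/mol in the median for that change, eight of ten between +1.8 kcal/mol and +3.4 kcal/mol: this step lies inside that span. For a next step of this class computed alike: add the class's median to the barrier at B3LYP-D3(BJ)/def2-SVP and allow for 1.0 kcal/mol: so near the sum came to the barrier at B3LYP-D3(BJ)/def2-TZVP in eight of ten or more of these steps. For this step too the sum came within the allowance: 13.4 kcal/mol, 0.4 kcal/mol from its barrier at B3LYP-D3(BJ)/def2-TZVP.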